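A: Start with what the forecaster could see: the open chain `[H]/[N:4]=[N:3]/[N:8]=[C:9](O)O`, the ring product `O[C:9]1(O)[N:8]=[N:3][NH:4]1`, the bonds that change, the level and the medium. It saw no energy, no distance and no bond order from the calculation.

B: And what do the drawings alone say?

A: C9 carries two hydroxyl groups and is joined to N8. N8 is joined to N3, and N3 to N4, which bears a hydrogen. C9-N4 forms, so the product holds a ring of four atoms.

B: How did the forecaster get from there to a barrier?

A: The forecaster reasoned that the lone pair on N4 would attack C9 as in an addition to an imine carbon. It thought that the two hydroxyl groups would feed electron density into C9 and make it a weaker target. It reasoned that N3 would pull density away from N4 and dull the attack. The chain was also expected to twist out of its conjugated arrangement on the way to closure. The forecaster concluded that these costs should push the barrier up.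

B: What about the place of the saddle point along the path?

A: The forecaster judged that the small ring product should lie above the chain in energy. It inferred that the transition state would be late and that C9-N4 would already be close to its final length there.

B: Then the calculation, geometry before energy.

A: At the saddle point the reacting atoms form a ring of four atoms, and the path runs in one stage. The optimised structures have C9-N4 measuring 1.93 Å at the transition state, against C9-N4 measuring 1.49 Å at the product end of the path. On that distance, the blind forecast of 1.95 Å for C9-N4 at the transition state came out 0.02 Å too long, which counts as a hit.

B: A length is one measure of the new bond. What do the bond orders add?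

A: A convention comes in here: by bond order is meant the Wiberg bond order in the IAO basis, by charge the IAO charge, at B3LYP-D3(BJ)/def2-SVP. The calculation finds a C9-N4 bond order of 0.43 at the transition state, and C9-N4 has made 42% of its change in bond order. Along the chain it has a C9-N8 bond order of 1.06, an N8-N3 bond order of 1.50 and an N3-N4 bond order of 1.46.

B: Which settles where the saddle point sits?

A: The blind forecast that the transition state would be late does not hold: this is a central transition state.

B: Now the energies. Under which convention?

A: For these, what follows is electronic energy at ωB97M-V/def2-TZVP on geometries from B3LYP-D3(BJ)/def2-SVP in the gas phase wherever nothing else is named, with each barrier counted from the minimum at the reactant end of the path. Ring closure comes with a 14.6 kcal/mol reaction energy in electronic energy between the minima at the two ends of the path at ωB97M-V/def2-TZVP//B3LYP-D3(BJ)/def2-SVP in the gas phase.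

B: And how high is the climb?

A: Across the three functionals, with the saddle point and the minima on both sides kept as optimised at B3LYP-D3(BJ)/def2-SVP, the barrier in electronic energy above the minimum at the reactant end of the path in the gas phase comes to 30.6 kcal/mol at B3LYP-D3(BJ)/def2-SVP, 33.7 kcal/mol at M06-2X/def2-TZVP and 30.9 kcal/mol at ωB97M-V/def2-TZVP. For the height, the blind forecast of 35.0 kcal/mol for the barrier in electronic energy above the minimum at the reactant end of the path at ωB97M-V/def2-TZVP//B3LYP-D3(BJ)/def2-SVP in the gas phase came out 4.1 kcal/mol too high.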